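`FC(F)(F)[C:9](=[CH2:3])[N-:2][N+:5]#[C:6]c1cccc(Cl)c1`

A trifluoromethyl group sits on C9, which is joined to the methylene end C3 by a double bond and to N2, the atom with the formal negative charge. A meta-chlorophenyl group sits on C6, which is triply bonded to the positively charged N5. The chain thus runs from C3 through C9, N2 and N5 to C6, and C3 carries hydrogens alone. The step as drawn is `FC(F)(F)[C:9](=[CH2:3])[N-:2][N+:5]#[C:6]c1cccc(Cl)c1>>FC(F)(F)[C:9]1=[N:2][N:5]=[C:6](c2cccc(Cl)c2)[CH2:3]1`. As drawn, from left to right, this step is a 1,5-electrocyclisation of an N-vinyl nitrile imine. C6-C3 is the new bond, N2-C9 rises to a double bond and C9-C3 drops to a single bond, while C6-N5 is drawn triple on the left and double on the right. The product holds a five-membered ring.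

How high is the barrier of this step, and which number does the phrase "the barrier" refer to? How far does that number move from one kind of energy to the next? For the starting point of this discussion, the level is ωB97M-V/def2-TZVP//B3LYP-D3(BJ)/def2-SVP in the gas phase, the energies are given in electronic energy and a barrier is counted from the reactant at its lowest located minimum, unless something else is named. On that footing the saddle point stands at a 14.9 kcal/mol barrier at ωB97M-V/def2-TZVP//B3LYP-D3(BJ)/def2-SVP in the gas phase, in electronic energy, above the reactant at its lowest located minimum.

The same saddle point and the same reactant serve for every kind of energy that comes next, and each kind brings in its own terms. With vibration at its lowest level included, the calculation arrives at a 14.2 kcal/mol barrier at ωB97M-V/def2-TZVP//B3LYP-D3(BJ)/def2-SVP in the gas phase, in electronic energy with zero-point energy, above the reactant at its lowest located minimum. The enthalpy of activation is the heat content of the saddle point minus that of the reactant, taken at constant pressure with thermal motion included. For this step the figure is a 13.6 kcal/mol barrier at ωB97M-V/def2-TZVP//B3LYP-D3(BJ)/def2-SVP in the gas phase, in enthalpy, above the reactant at its lowest located minimum. At B3LYP-D3(BJ)/def2-SVP in the gas phase, enthalpy in place of electronic energy lowers the barrier, counted from the reactant at its lowest located minimum, by 1.3 kcal/mol. The free energy comes out as a 15.7 kcal/mol barrier at ωB97M-V/def2-TZVP//B3LYP-D3(BJ)/def2-SVP in the gas phase, in free energy (harmonic, 1 atm), above the reactant at its lowest located minimum. Separate treatment of the low modes yields a 15.1 kcal/mol barrier at ωB97M-V/def2-TZVP//B3LYP-D3(BJ)/def2-SVP in the gas phase, in free energy (low modes after Grimme, 1 atm), above the reactant at its lowest located minimum. The other standard state brings a 15.7 kcal/mol barrier at ωB97M-V/def2-TZVP//B3LYP-D3(BJ)/def2-SVP in the gas phase, in free energy (harmonic, 1 M), above the reactant at its lowest located minimum and a 15.1 kcal/mol barrier at ωB97M-V/def2-TZVP//B3LYP-D3(BJ)/def2-SVP in the gas phase, in free energy (low modes after Grimme, 1 M), above the reactant at its lowest located minimum.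

Where does the step lead? The path ends with a -48.1 kcal/mol reaction energy at ωB97M-V/def2-TZVP//B3LYP-D3(BJ)/def2-SVP in the gas phase, in electronic energy, between the minima at the two ends of the path. The geometry level shows a -37.0 kcal/mol reaction energy at B3LYP-D3(BJ)/def2-SVP in the gas phase, in electronic energy, between the minima at the two ends of the path.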